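The ethyl member is drawn as `CC(C)/[CH:8]=[S+:5]/[O-:9].CC[C:6](C)=[CH2:2]>>CC[C@@:6]1(C)[O:9][S:5][C@@H:8](C(C)C)[CH2:2]1`, and the difluoromethyl member as `CC(C)/[CH:8]=[S+:5]/[O-:9].C[C:6](C(F)F)=[CH2:2]>>CC(C)[C@@H:8]1[S:5][O:9][C@:6](C)(C(F)F)[CH2:2]1`. One class holds both reactions shown: taken from left to right as drawn, either one is a 1,3-dipolar cycloaddition of a sulfine (a thiocarbonyl oxide) to an alkene. The ethyl member has an ethyl group where the difluoromethyl member has a difluoromethyl group. The left-hand side of each reaction holds two molecules. One is the sulfine, the same in both members: C8 bears an isopropyl group and a hydrogen and is double-bonded to S5, with a positive formal charge on S5 and a negative formal charge on O9. The other is an alkene, whose methylene end C2 is double-bonded to C6. The right-hand side of each reaction holds one neutral molecule, a ring of five atoms in the order C6, O9, S5, C8, C2. Two bonds stand on the right-hand side that the left-hand side lacks: C8-C2 and O9-C6. C8-S5 drops to a single bond, and C2-C6 drops to a single bond. On both sides the changed group sits on C6, an atom whose bonds change: on the left-hand side C6 is an alkene carbon, and on the right-hand side it is the ring carbon bonded to O9 and C2.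

The four reaction energies are electronic energies, computed for the gas phase; both reaction energies are defined alike: the difference between the separate, relaxed molecules of the two sides, with the left-hand side subtracted; which member has the lower, that is the more negative, reaction energy is said only for differences above 1.0 kcal/mol; reactants and products keep the structures optimised at B3LYP-D3(BJ)/def2-SVP, at whichever level their energy is computed. For the reaction energy at B3LYP-D3(BJ)/def2-SVP the calculation returns -46.6 kcal/mol for the ethyl member and -47.5 kcal/mol for the difluoromethyl member: a difference of 0.9 kcal/mol, too close to call. The ethyl member has a reaction energy of -28.2 kcal/mol at B3LYP-D3(BJ)/def2-TZVP, the difluoromethyl member one of -26.8 kcal/mol: the ethyl member is lower in reaction energy by 1.4 kcal/mol. On paper, the difluoromethyl member's reaction forwards and the ethyl member's backwards add up to an exchange, whose energy is the difluoromethyl member's reaction energy less the ethyl member's. The ethyl member's reaction energy shifts by +18.4 kcal/mol between B3LYP-D3(BJ)/def2-SVP and B3LYP-D3(BJ)/def2-TZVP; the difluoromethyl member's shifts by +20.7 kcal/mol; that takes the difference from -0.9 kcal/mol to +1.4 kcal/mol: a change of 2.3 kcal/mol. In this class, where 480 pairs of 376 reactions are counted, signs aside, the median is 18.3 kcal/mol for a reaction energy's shift and 0.6 kcal/mol for a difference's change, and 1.5 kcal/mol bounds the change in eight pairs out of ten; of 374 pairs with a lower member at B3LYP-D3(BJ)/def2-SVP, that member is still the lower at B3LYP-D3(BJ)/def2-TZVP in 329, the other one in 2, and the call is too close in 43; the pairs counted for the class include this pair. If a further pair from the class is to be judged, the difference at B3LYP-D3(BJ)/def2-TZVP can be put equal to the one at B3LYP-D3(BJ)/def2-SVP, a rule that is off by 1.5 kcal/mol or less eight times out of ten; in 329 of the 374 ranked pairs the lower member stays the same; a difference changes by 0.6 kcal/mol in the median, a reaction energy on its own shifts by 18.3 kcal/mol: at least twice as much; whether either level is right in itself, these counts do not say. In this pair the difference changes by 2.3 kcal/mol, outside the rule's 1.5 kcal/mol; no ranking can be given at B3LYP-D3(BJ)/def2-SVP; at B3LYP-D3(BJ)/def2-TZVP the ethyl member is the lower.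

How often such an estimate holds was counted on some computed cases of the class; for further cases it may hold less often.

With the geometries unchanged, a better level, ωB97M-V/def2-TZVP, gives reaction energies of -38.2 kcal/mol for the ethyl member and -37.5 kcal/mol for the difluoromethyl member.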